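Around the reacting atoms of `C1[C@@H]([C:9](C(=O)O)=[CH2:3])CC=C(/C=C/C(=O)C)[C@H](C1)C.C[C:2](C)C>>C(/C=C/C1=CC[C@@H](CC[C@@H]1C)[C:9](C(O)=O)[CH2:3][C:2](C)(C)C)(=O)C`, C9 carries a carboxylic acid group and a ring carbon, and it is double-bonded to the methylene carbon C3. C2 is the central carbon of the tert-butyl radical, with three methyl groups and the unpaired electron.

Which bonds change? C3-C2 forms, and C3-C9 turns into a single bond. In the product drawn, the unpaired electron sits on C9.

The change drawn is an addition of a carbon radical to the methylene carbon of an alkene that bears a carbonyl group.

What should these groups do to the barrier? The forecaster reasoned that the tert-butyl radical would be strongly nucleophilic and that the acid group would make the alkene electron-poor. It expected polar charge transfer to lower the barrier considerably. The forecaster reasoned that the three methyl groups on C2 would cost some energy, but that the open methylene end would limit this. The forecaster also reasoned that attraction between the two partners would add to the barrier.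

What should the transition state look like? The forecaster expected a strongly exothermic step, and it reasoned that this would give an early transition state with a long forming bond.

How long is the forming bond at the transition state? The computed structure shows C3-C2 at 2.34 Å at the transition state. The forecast of 2.32 Å for C3-C2 is 0.02 Å shorter than the calculated value. The alkene bond shows a C3-C9 length of 1.33 Å at the start of the path, C3-C9 at 1.35 Å in the transition state and C3-C9 at 1.49 Å at the path's product end.

How large is the barrier? The energies and geometries rest on a neural network potential named OrbMol v2. Energies are gas-phase electronic energy, counted from the partners' complex. The calculation gives a barrier of 1.7 kcal/mol. The blind guess of 6.0 kcal/mol for the barrier lies 4.3 kcal/mol over the calculated value. Just one starting conformer and arrangement of the partners was followed.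

Where does the step end? The product has a C3-C2 distance of 1.56 Å in the path's last minimum. For the whole step, the calculation gives a -27.7 kcal/mol reaction energy, between the two end minima. The potential was fitted to ωB97M-V with def2-TZVPD.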